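`C/[CH:2]=[N+:4](/C)[O-:1].C[C:5](C)=[CH:8]C(F)F`

What happens to the bonds when these two molecules react?

Start with the ring of five atoms in which the bonds change, O1, N4, C2, C8 and C5, and read it off the reaction as drawn: `C/[CH:2]=[N+:4](/C)[O-:1].C[C:5](C)=[CH:8]C(F)F>>C[C@@H:2]1[N:4](C)[O:1][C:5](C)(C)[C@@H:8]1C(F)F`. The step drawn here, read from left to right, is a 1,3-dipolar cycloaddition of a nitrone to an alkene.

On the left stands `C/[CH:2]=[N+:4](/C)[O-:1]`. There O1 is bonded to N4, N4 is doubly bonded to C2, and N4 and C2 each carry a methyl group. N4 has the formal positive charge and O1 the formal negative one. Beside it stands `C[C:5](C)=[CH:8]C(F)F`, where C5 carries two methyl groups and is doubly bonded to C8, and C8 carries the difluoromethyl group. On the right stands `C[C@@H:2]1[N:4](C)[O:1][C:5](C)(C)[C@@H:8]1C(F)F`. Follow the labels around it: O1 is joined to N4 and C5, C5 to C8, C8 to C2, and C2 back to N4, so a ring closes and the formal charges are gone. Two bonds form, C2-C8 and O1-C5. C2-N4 drops to a single bond, and C8-C5 drops to a single bond as well. The transition state of this path is the exo one, with the difluoromethyl group as the reference group.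

To follow these atoms along the path, we need two conventions. What follows is electronic energy at B3LYP-D3(BJ)/def2-SVP in the gas phase, with each barrier counted from the complex of the two partners, wherever nothing else is named. Charges are IAO charges and bond orders are Wiberg bond orders in the IAO basis.

Now watch the pair C2 and C8 and the pair O1 and C5. At 24% of the stretch of the path in which the bonds change, the electronic energy at B3LYP-D3(BJ)/def2-SVP in the gas phase is 14.6 kcal/mol above the complex of the two partners, with C2-C8 at 2.57 Å (bond order 0.11), O1-C5 at 2.35 Å (0.13).

Where does the transition state lie? The transition state comes at 49% of the stretch of the path in which the bonds change.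

How high is the barrier? The calculation finds a barrier that comes to 19.6 kcal/mol above the complex of the two partners, in electronic energy at B3LYP-D3(BJ)/def2-SVP in the gas phase. Beside it stands a barrier that comes to 22.4 kcal/mol above the complex of the two partners, in electronic energy at ωB97M-V/def2-TZVP//B3LYP-D3(BJ)/def2-SVP in the gas phase.

Do C2-C8 and O1-C5 change together or one after the other? Along the path C2-C8 and O1-C5 change together. The path runs in one stage.

By what point has each of the two new bonds gone through the middle of its change? C2-C8 has made half of its change by 57% of the stretch of the path in which the bonds change, and O1-C5 has made half of its change by 59% of that stretch.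

How far have the bond changes come at the transition state? Judged by how far the bond changes have come at the transition state, 37% on average (under 40% early, over 60% late), the transition state is early; the per cent of the stretch says where it lies on the way, which is another measure.

Return to C2-C8 and O1-C5 once more. At 50% of the stretch of the path in which the bonds change, the electronic energy at B3LYP-D3(BJ)/def2-SVP in the gas phase is 19.6 kcal/mol above the complex of the two partners, with C2-C8 at 2.23 Å (bond order 0.38), O1-C5 at 2.09 Å (0.35). The point at 50% of that stretch is not the path's end: its energy stands 38.0 kcal/mol above the minimum at the product end of the path. Across the whole path the calculation gives a reaction energy that comes to -18.4 kcal/mol between the minima at the two ends of the path, in electronic energy at B3LYP-D3(BJ)/def2-SVP in the gas phase.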